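A: The forecaster's first thought concerned this drawing: `C[CH:1](C)[C:6](=O)[CH:8]=[N+:3]=[N-:5]>>C[CH:1](C)[CH:8]=[C:6]=O.[N:3]#[N:5]`. The forecaster reasoned that C8 should lose its nitrogen while C1 would shift onto it, all in one concerted event.

B: Read the drawing for me, atom by atom.

A: C1 is the isopropyl carbon, and it is bonded to the carbonyl carbon C6. C8 is the neighbour of C6. It carries one hydrogen and is bonded to N3, and N5 stands at the end of the diazo unit. On the right of the arrow C1 is bonded to C8, and N3 and N5 have left as dinitrogen. C1-C8 forms, while C1-C6 and C8-N3 break. C6-C8 rises to a double bond in the ketene, and N3-N5 rises to a triple bond in dinitrogen.

A: The step drawn here, read from left to right, is a Wolff rearrangement.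

B: What did the forecaster make of the cost?

A: It reasoned that the bond from carbon to nitrogen would be strong in the diazo unit. It expected the release of dinitrogen and the formation of the ketene to lower the cost. The forecaster argued that migration should assist the loss of nitrogen. It guessed a figure for the barrier from these opposing pulls.

B: And the geometry at the top?

A: The forecaster pictured that C8-N3 would be strongly stretched, yet it expected that bond to be short of broken. It expected C1-C8 to be long and only partly formed, with C1 bridging C6 and C8.

B: Early or late, in its judgement?

A: The forecaster judged nitrogen loss to be the hard part, and it reasoned that migration would lag behind. It concluded that the transition state would be central.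

B: Now the calculation. Is there a true saddle point?

A: The optimised structure has a single imaginary frequency of 320i cm-1.

B: Then the new bond, C1-C8.

A: In the calculation this bond has C1-C8 at 1.52 Å at the product end of the path and C1-C8 at 2.24 Å at the transition state. The forecast of 2.20 Å for C1-C8 came out 0.04 Å too short, which counts as a hit.

B: The bond to nitrogen, C8-N3?

A: Here the computed path holds C8-N3 at 1.31 Å at the reactant end of the path and C8-N3 at 2.09 Å at the transition state. The forecast of 1.85 Å for C8-N3 came out 0.24 Å too short.

B: And C1-C6, the bond that the isopropyl carbon gives up?

A: That one shows C1-C6 at 1.53 Å at the reactant end of the path and C1-C6 at 1.61 Å at the transition state.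

B: How high is the climb, then?

A: Barriers are counted from the reactant at its lowest located minimum; unless something else is named they are given in electronic energy with zero-point energy, in the gas phase, at ωB97M-V/def2-TZVP//B3LYP-D3(BJ)/def2-SVP. The step as drawn comes with a reaction energy in electronic energy with zero-point energy between the separate, relaxed molecules of the two sides at ωB97M-V/def2-TZVP//B3LYP-D3(BJ)/def2-SVP in the gas phase that comes to -35.7 kcal/mol.

B: And the barrier itself?

A: The calculation arrives at a barrier in electronic energy with zero-point energy above the reactant at its lowest located minimum at ωB97M-V/def2-TZVP//B3LYP-D3(BJ)/def2-SVP in the gas phase that comes to 30.6 kcal/mol. The blind forecast of 30.0 kcal/mol for the barrier in electronic energy with zero-point energy above the reactant at its lowest located minimum at ωB97M-V/def2-TZVP//B3LYP-D3(BJ)/def2-SVP in the gas phase came out 0.6 kcal/mol too low, which counts as a hit.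

B: That leaves the look of the saddle point.

A: Two terms come first: by bond order is meant the Wiberg bond order in the IAO basis, by charge the IAO charge, at B3LYP-D3(BJ)/def2-SVP. The three bonds that form or break appear with C8-N3 with a bond order of 0.26 at the transition state, C1-C6 with a bond order of 0.76 and C1-C8 with a bond order of 0.17. The other two bonds have C6-C8 with a bond order of 1.41 and N3-N5 with a bond order of 2.90.

B: What do the atoms at the leaving end carry?

A: The nitrogen atom has 0.26 e on N3 at the reactant end of the path and 0.03 e on N3 at the transition state. Its carbon partner has -0.30 e on C8 at the reactant end of the path and -0.24 e on C8 at the transition state.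

B: Which motion carries the imaginary mode?

A: Of the stretching of the three forming and breaking bonds in the imaginary mode, C8-N3 makes up 79%; of the stretching of the three forming and breaking bonds in the imaginary mode, C1-C8 makes up 18%.

B: How far has each bond come?

A: C8-N3 stands at 80% of its change in bond order at the transition state, C1-C6 stands at 20% of its change in bond order, and C1-C8 stands at 17% of its change in bond order. On average the three forming and breaking bonds stand at 39% of their change in bond order. The blind forecast that the transition state would be central does not hold: the transition state is early.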